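To the forecaster the four ring nitrogens made the substrate a strong electron acceptor. The reaction as drawn is `c1(CNC(=O)c2ccc(-[c:5]3[n:11][n:1][c:2](C)[n:6][n:9]3)cc2)cc2c(cc1)CCNC2.C1[C@H]2[CH:4]=[CH:10][C@@H]1CC2>>c1(cc2CNCCc2cc1)CNC(c1ccc(cc1)[C@:5]12[C@@H:4]3[C@H]4CC[C@@H]([C@@H:10]3[C@:2]([N:6]=[N:9]1)([N:1]=[N:11]2)C)C4)=O`. The reaction is a cycloaddition of an alkene to a tetrazine, as far as the bicycle that still holds nitrogen. The forecaster saw the drawings, the bonds that change, the method and the questions, and no number. The drawing carries a methyl group on C2 and, on C5, an aryl group with a para amide; C5-C4 and C2-C10 are the two new bonds, and C4 and C10 are the alkene carbons of the norbornene. In the product N6-N9 and N11-N1 are drawn as double bonds, C4-C10 is a single bond, and C2 and C5 each carry four single bonds.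

The forecaster assumed the two partners to be held together by stacking and dispersion attraction. It expected that attraction to be lost at the transition state, and it reasoned that this loss would raise the apparent barrier. The forecaster judged the methyl group a mild donor that would slightly deactivate the ring. It judged the aryl group with its para amide mildly activating through conjugation. The forecaster inferred one value for the barrier from these points.

For the transition state the forecaster expected two forming bonds of only mildly different length. It assumed a nearly symmetric alkene, and it judged that the two ring substituents differed only modestly. The forecaster thought C2 the less hindered carbon. Attack at C2 should push developing negative charge and spin density into the ring and toward C5, and the aryl group could stabilise that charge there by conjugation. The aryl group should also resist pyramidalisation of C5, since that would cost conjugation and bring its ortho hydrogens toward the norbornene. The forecaster therefore expected C2-C10 to be the shorter and more advanced bond at the saddle point, with C5-C4 the longer one, and it guessed a length for each.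

A neural network potential named OrbMol v2 provided structures and energies. The potential stands in for ωB97M-V with def2-TZVPD. A small network taught on like steps at the potential's target DFT level corrected both geometries and energies. Throughout, the measure is gas-phase electronic energy, from the partners' complex. The step has a barrier that comes to 15.1 kcal/mol. The blind guess of 13.0 kcal/mol for the barrier lies 2.1 kcal/mol under the calculated value. The step also comes with a -22.1 kcal/mol reaction energy from the first minimum to the last. The barrier starts from a single arrangement and conformer of the partners, and a lower one is not ruled out.

Wiberg bond orders and charges are from GFN2-xTB. The two new bonds appear as C5-C4 with a bond order of 0.26 in the transition structure and C2-C10 with a bond order of 0.30. The alkene bond appears as C4-C10 with a bond order of 1.52. Around C5 the ring shows N9-C5 with a bond order of 1.25 and C5-N11 with a bond order of 1.22. Around C2 the ring shows C2-N6 with a bond order of 1.25 and C2-N1 with a bond order of 1.22. The two nitrogen-nitrogen bonds of the ring appear as N6-N9 with a bond order of 1.51 and N11-N1 with a bond order of 1.56.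

The product has a C5-C4 distance of 1.56 Å at the product end of the path and C2-C10 at 1.55 Å at the product end. The transition state has a C5-C4 length of 2.20 Å. The guess of 2.29 Å for C5-C4 is 0.09 Å longer than the calculated value. For the other new bond, the transition state has C2-C10 at 2.15 Å at the saddle. The forecast of 2.21 Å for C2-C10 is 0.06 Å longer than the calculated value.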